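`FC(F)(F)c1ccc(-[c:7]2[n:8][n:10][cH:5][n:9][n:11]2)cc1.C[C:4]#[CH:6]>>C[C:4]1=[CH:6][C@@H:5]2[N:10]=[N:8][C@@:7]1(c1ccc(C(F)(F)F)cc1)[N:11]=[N:9]2`

`FC(F)(F)c1ccc(-[c:7]2[n:8][n:10][cH:5][n:9][n:11]2)cc1.CO[C:4]#[CH:6]>>CO[C:4]1=[CH:6][C@@H:5]2[N:10]=[N:8][C@@:7]1(c1ccc(C(F)(F)F)cc1)[N:11]=[N:9]2`

The two reactions shown share their class: either one, taken from left to right as drawn, is a Diels-Alder reaction of an azine with an alkyne.

Both members share one azine on the left-hand side: a six-membered ring of C7, N8, N10, C5, N9 and N11, with a hydrogen on C5 and a para-trifluoromethylphenyl group on C7. Its partner on that side is a terminal alkyne, in which C4 is triple-bonded to C6 and C6 carries a hydrogen. The right-hand side of each reaction holds a single bicyclic molecule. Its bridgeheads are C7 and C5, and three two-atom bridges join them: N8 and N10, N11 and N9, C4 and C6. The right-hand side has two bonds that the left-hand side lacks: C7-C4 and C5-C6 are new bonds. No connection between two atoms is gone. The triple bond of the alkyne is gone, and C4-C6 is a double bond on the right-hand side. There, N8-N10 and N11-N9 are double bonds, while C7-N8, C7-N11, N9-C5 and N10-C5 are single bonds. One group is changed from one member to the other: the methyl member has a methyl group on C4, and the methoxy member has a methoxy group, attached through its oxygen, on C4. On both sides of each reaction this group sits on an atom whose bonds change. On the left-hand side, C4 is the substituted alkyne carbon; on the right-hand side, it is the substituted alkene carbon of the bridge, bonded to the bridgehead C7.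

Only the medium changes; the reaction energies stay electronic and at B3LYP-D3(BJ)/def2-SVP; both reaction energies are defined alike: the difference between the separate, relaxed molecules of the two sides, with the left-hand side subtracted; reaction energies are ranked with their signs, the more negative being the lower, and not ranked at 1.0 kcal/mol or less apart; the structures of reactants and products were optimised once, in the gas phase, and both media use them.

In the gas phase the reaction energy of the methyl member is -35.9 kcal/mol and that of the methoxy member -44.1 kcal/mol: the methoxy member is lower in reaction energy by 8.2 kcal/mol.

The reaction energies in a conductor-like polarizable continuum model of acetonitrile are -33.1 kcal/mol (the methyl member) and -41.6 kcal/mol (the methoxy member), so that the methoxy member lies 8.5 kcal/mol lower.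

On paper, the methoxy member's reaction forwards and the methyl member's backwards add up to an exchange, whose energy is the methoxy member's reaction energy less the methyl member's.

On going from the gas phase to the conductor-like model of acetonitrile the reaction energy of the methyl member shifts by +2.8 kcal/mol, the one of the methoxy member by +2.5 kcal/mol: the difference goes from -8.2 kcal/mol to -8.5 kcal/mol, a change of 0.3 kcal/mol.

The count for this class covers 100 pairs built from 84 reactions: the median shift of a reaction energy is 3.2 kcal/mol in size, the median change of a difference 0.4 kcal/mol; eight in ten differences change by 0.7 kcal/mol or less; of 82 pairs with a lower member in the gas phase, that member is still the lower in the conductor-like model of acetonitrile in 74, the other one in none, and the call is too close in 8; this pair is one of the pairs counted for the class.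

In the case of one more pair from this class, the difference in the gas phase serves as the estimate in the conductor-like model of acetonitrile, to within 0.7 kcal/mol eight times out of ten; of the 82 ranked pairs the ranking survives in 74; single reaction energies are shifted at least twice as much, 3.2 kcal/mol against 0.4 kcal/mol in the median; the 0.7 kcal/mol reflects how the differences scatter, not how accurate the continuum model is.

Held against that rule, this pair's difference changes by 0.3 kcal/mol, within the rule's 0.7 kcal/mol; the ranking is the same both times: the methoxy member lies lower in the gas phase and in the conductor-like model of acetonitrile.

How often such an estimate holds was counted on some computed cases of the class; for further cases it may hold less often.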